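`F[C:3]([CH:9]=[C:2]=[O:8])=[O:4].C[C:10](C(F)(F)F)=[O:6]`

Notes on this step, groups first: fluorine sits on C3, which also carries O4 as a double bond; the neighbour C9 has one hydrogen and leads on to the ketene carbon C2; C10 bears a methyl and a trifluoromethyl group: `F[C:3]([CH:9]=[C:2]=[O:8])=[O:4].C[C:10](C(F)(F)F)=[O:6]>>C[C@:10]1(C(F)(F)F)[O:4][C:3](F)=[CH:9][C:2](=[O:8])[O:6]1`. The step drawn here, read from left to right, is a [4+2] cycloaddition of an alpha-oxoketene with a carbonyl compound to a 1,3-dioxin-4-one.

Left side: `[O:8]=[C:2]=[CH:9][C:3](=[O:4])F`, where C3 is the carbon of an acid fluoride and C9 is double-bonded to C2, which is double-bonded to O8, and `C[C:10](=[O:6])C(F)(F)F`, a ketone with C10 as its carbonyl carbon and O6 as its oxygen. Right side: one molecule, `C[C@@:10]1(C(F)(F)F)[O:6][C:2](=[O:8])[CH:9]=[C:3](F)[O:4]1`, with a six-membered ring. Two bonds form, both between the two molecules of the left side. O4-C10 is new and joins the acid fluoride oxygen to the ketone carbon. C2-O6 is new and joins the ketene carbon to the ketone oxygen. C10-O6 drops to a single bond. O4-C3 drops to a single bond. C9-C2 drops to a single bond. C3-C9 rises to a double bond, with fluorine on C3 and the hydrogen on C9. C2 ends as a carbonyl carbon, with O8 on it and O6 beside it. C10 ends with four different groups, O4, O6, methyl and trifluoromethyl, and is drawn as a stereocentre.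

A reaction energy is the difference between the separate, relaxed molecules of the two sides; electronic energies in the gas phase are used throughout; one set of geometries, optimised at B3LYP-D3(BJ)/def2-SVP, serves both levels. This step's reaction energy is -18.9 kcal/mol at M06-2X/def2-TZVP and -16.5 kcal/mol at ωB97M-V/def2-TZVP; the shift is +2.4 kcal/mol. In this class, with 473 steps counted, the same change of level shifts the reaction energy by +1.9 kcal/mol in the median, by +1.2 kcal/mol to +2.5 kcal/mol in eight of ten; this step is among those counted and lies inside that span. With a further step of this class in hand, the estimate of the reaction energy at ωB97M-V/def2-TZVP is the value at M06-2X/def2-TZVP plus 1.9 kcal/mol, with a margin of 0.7 kcal/mol, that span's farthest reach from its median; such a margin covers the move from one level to the other and says nothing of the error left at the second. Worked on this step, -18.9 kcal/mol plus 1.9 kcal/mol makes -17.0 kcal/mol; the value computed at ωB97M-V/def2-TZVP is -16.5 kcal/mol; the difference, 0.5 kcal/mol, is inside the margin.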